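`CN(C)C(=O)[C@H:7]1[CH2:9][C:1](=O)[CH2:2]1`

Which bonds between C1, C2, C7 and C9 have to be made and broken in `CN(C)C(=O)[C@H:7]1[CH2:9][C:1](=O)[CH2:2]1>>CN(C)C(=O)[CH:7]=[CH2:2].O=[C:1]=[CH2:9]`?

As drawn, from left to right, this step is a [2+2] cycloreversion of a cyclobutanone to a ketene and an alkene.

Which atoms make up the ring of the reactant `CN(C)C(=O)[CH:7]1[CH2:9][C:1](=O)[CH2:2]1`? Its four ring atoms are all carbon. C1 is the ketone carbon, bonded to the methylene carbons C2 and C9, and these two are each bonded to C7, which bears one hydrogen and the dimethylamide group through that group's carbonyl carbon.

Which bonds are lost? C9-C7 breaks and C2-C1 breaks, and these two bonds lie on opposite sides of the ring.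

Which bonds gain order? C9-C1 rises to a double bond, and C1 carries double bonds to oxygen and to C9 in the ketene `C=C=O`. C7-C2 rises to a double bond in the alkene `C=CC(=O)N(C)C`.

What stands at the ends of these products? C9 is the methylene end of the ketene. C2 is the methylene end of the alkene, and C7, with its amide group, is the other end.

A barrier is counted from the reactant at its lowest located minimum; all barriers rest on electronic energies from B3LYP-D3(BJ)/def2-SVP; every structure stays as optimised in the gas phase; a solvent model changes the energy alone.

For this step a barrier of 48.6 kcal/mol in a conductor-like polarizable continuum model of acetonitrile stands beside one of 49.4 kcal/mol in the SMD (solvation model based on density) continuum model of acetonitrile, and the shift is +0.8 kcal/mol.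

Among the steps counted for the class, 53 in all, the shifts centre on a median of +1.1 kcal/mol, with eight of ten inside +0.8 kcal/mol to +1.4 kcal/mol; this step is one of the counted; it lies at the lower edge of that span.

When a further step of the class is taken up, add 1.1 kcal/mol to the value in the conductor-like model of acetonitrile, and the result estimates that step's barrier in the SMD model of acetonitrile, the margin being 0.3 kcal/mol (so far does the span reach from its median); that margin is on the change of model alone.

With this step's own numbers the rule reads 48.6 kcal/mol plus 1.1 kcal/mol, or 49.7 kcal/mol; the barrier computed in the SMD model of acetonitrile is 49.4 kcal/mol, and that leaves 0.3 kcal/mol, inside the margin; the barrier in the conductor-like model of acetonitrile, left as it is, lies 0.8 kcal/mol from the value computed in the SMD model of acetonitrile.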